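Reading `CC(C)(C)[C-:7]([CH:5]=[CH2:2])[N+:8]#[C:6]C>>CC(C)(C)[C:7]1=[CH:5][CH2:2][C:6](C)=[N:8]1` from the left, a tert-butyl group sits on C7, and C7 also carries the formal negative charge. Next to it stand two neighbours: C5, the inner carbon of a vinyl group, and N8, which carries the formal positive charge. C5 bears one hydrogen and C2, the vinyl end, bears two; no other group sits on either of them. N8 is triply bonded to C6, and C6 bears a methyl group. The starting molecule is an open chain in which C2 and C6 are the two ends of the reacting stretch, with C5, C7 and N8 between them. C6-C2 forms, and this is the one bond the drawing adds; no bond breaks. In the same step, C5-C2 drops to a single bond, C7-C5 rises to a double bond, and the triple bond at N8 becomes a double bond. The formal charges on C7 and N8 are gone. The product is a neutral ring of five atoms, four of them carbon and one nitrogen. In that ring C2 is a methylene carbon.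

42 reactions that we have computed ourselves make up a card (a summary in numbers, counted over reactions of one class) of this reaction's class: each is, as drawn, a 1,5-electrocyclisation of a C-vinyl nitrile ylide; they all start from a C-vinyl nitrile ylide with methyl on the nitrile carbon and a second group on the carbanion carbon. The level is ωB97M-V/def2-TZVP//B3LYP-D3(BJ)/def2-SVP in the gas phase, the energies are electronic, and a barrier counts from the minimum at the reactant end of the path. The card's barriers have a median of 8.9 kcal/mol; eight of ten lie between 7.8 kcal/mol and 9.3 kcal/mol. Estimating each member by the median of all the others gives a mean absolute error of 0.4 kcal/mol, and 98% of the members come out within two kcal/mol. Made without this reaction, the estimate is 8.9 kcal/mol. This reaction's calculated barrier is 9.6 kcal/mol. This reaction's barrier falls over the upper end of the span of eight of ten of the card's barriers. Estimate and calculation lie 0.7 kcal/mol apart, the estimate too low; on the mean the card errs by 0.4 kcal/mol, so this miss is the larger. At the saddle point, for C6-C2 eight of ten of the card's reactions have 2.41 Å to 2.47 Å, the card estimates 2.43 Å, and the calculation gives 2.41 Å.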